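`FC(F)(F)C(F)(F)[C:6]([CH2:2][CH2:1][CH:7]=[CH2:3])=[CH2:4]`

Six carbons carry all the bond changes: C1, C2, C6, C4, C3 and C7, and at the saddle point these reacting atoms form a ring of six in a boat shape. The starting material is `FC(F)(F)C(F)(F)[C:6]([CH2:2][CH2:1][CH:7]=[CH2:3])=[CH2:4]`. Reading along its chain: C4 is the methylene end of the double bond at C6, C6 also bears the perfluoroethyl group, then come the two methylene carbons C2 and C1, then the vinyl unit of C7 and C3.

What has to happen is plain from the drawing. C3-C4 forms between the two alkene ends. C1-C2 breaks in the middle of the tether. C3-C7 drops to a single bond and C6-C4 drops to a single bond. C7-C1 rises to a double bond and C2-C6 rises to a double bond. The product `FC(F)(F)C(F)(F)[C:6](=[CH2:2])[CH2:4][CH2:3][CH:7]=[CH2:1]` has the same connectivity as the reactant; only the labels have swapped places. The perfluoroethyl group stays on C6 throughout.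

Convention for my energies: what follows is electronic energy at B3LYP-D3(BJ)/def2-SVP in the gas phase wherever nothing else is named, with each barrier counted from the reactant at its lowest located minimum. The saddle point and the minima on both sides were optimised at that level; each other level is a single point on those structures.

Questions for myself. How far does the barrier differ when the basis set is exchanged? What does it do when M06-2X replaces this level? What is the share of the dispersion term?

Shifts come before the barriers. For the Pople basis, in electronic energy in the gas phase, the change from B3LYP-D3(BJ)/def2-SVP to B3LYP-D3(BJ)/6-31G(d)//B3LYP-D3(BJ)/def2-SVP moves the barrier, counted from the reactant at its lowest located minimum, by 0.2 kcal/mol, which counts as about the same. For the triple-zeta basis, in electronic energy in the gas phase, the change from B3LYP-D3(BJ)/def2-SVP to B3LYP-D3(BJ)/def2-TZVP//B3LYP-D3(BJ)/def2-SVP moves the barrier, counted from the reactant at its lowest located minimum, by 0.5 kcal/mol, which counts as about the same. For the last level, in electronic energy in the gas phase, the change from B3LYP-D3(BJ)/def2-SVP to M06-2X/def2-TZVP//B3LYP-D3(BJ)/def2-SVP raises the barrier, counted from the reactant at its lowest located minimum, by 4.2 kcal/mol. On the dispersion question, at B3LYP-D3(BJ)/def2-SVP, in electronic energy, the D3(BJ) dispersion term lowers the barrier, counted from the reactant at its lowest located minimum, by 3.7 kcal/mol.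

Now the reaction energy, which asks about two minima of one and the same connectivity. The calculation finds a -0.2 kcal/mol reaction energy in electronic energy between the separate, relaxed molecules of the two sides at B3LYP-D3(BJ)/def2-SVP in the gas phase. With the triple-zeta basis it comes out as a 0.0 kcal/mol reaction energy in electronic energy between the separate, relaxed molecules of the two sides at B3LYP-D3(BJ)/def2-TZVP//B3LYP-D3(BJ)/def2-SVP in the gas phase.

Last, the barriers themselves, to keep side by side in my notes: the barrier in electronic energy above the reactant at its lowest located minimum in the gas phase, always with the saddle point and the minima on both sides as optimised at B3LYP-D3(BJ)/def2-SVP, comes to 37.5 kcal/mol at B3LYP-D3(BJ)/def2-SVP, 41.3 kcal/mol at B3LYP/def2-SVP, 37.3 kcal/mol at B3LYP-D3(BJ)/6-31G(d), 37.0 kcal/mol at B3LYP-D3(BJ)/def2-TZVP and 41.7 kcal/mol at M06-2X/def2-TZVP.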